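`C/[N:5]=[N+:8](\C)[N-:7]C(=O)C(F)(F)F.C[Se][CH:1]=[CH2:4]>>C[Se][C@H:1]1[N:7](C(=O)C(F)(F)F)[N:8](C)[N:5](C)[CH2:4]1`

`COC(=O)[N-:7]/[N+:8](C)=[N:5]/C.C[Se][CH:1]=[CH2:4]>>COC(=O)[N:7]1[N:8](C)[N:5](C)[CH2:4][C@H:1]1[Se]C`

The pair shown is made of two reactions of a single class: from left to right as drawn, a 1,3-dipolar cycloaddition of an azimine to an alkene each time.

Same in both: the alkene partner, and the chain of three nitrogens in the azimine. The left-hand side of the trifluoroacetyl member and of the methoxycarbonyl member holds two molecules. One is the alkene, with the methylseleno group on C1 and C4 as its methylene end. The other is the azimine, the chain N5, N8, N7. N5 carries a methyl group and is double-bonded to N8; N8 carries a methyl group and the formal positive charge; N7 carries the formal negative charge and the group that varies. The right-hand side of each member holds one molecule, a five-membered ring of N7, N8, N5, C4 and C1, drawn with no formal charges. The right-hand side has two bonds that the left-hand side lacks: N5-C4 forms, and N7-C1 forms. Gone are the double bonds N5-N8 and C4-C1: each drops to a single bond. The one changed group is the group on N7: trifluoroacetyl in the trifluoroacetyl member, methoxycarbonyl in the methoxycarbonyl member. Its carbonyl carbon is bonded directly to N7 on both sides. That puts the group on an atom whose bonds change: at the end of the chain on the left-hand side, and on the ring atom between N8 and C1 on the right-hand side.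

Both reaction energies are defined alike: the difference between the separate, relaxed molecules of the two sides, with the left-hand side subtracted; lower means further towards the negative; at 1.0 kcal/mol or less apart, two reaction energies are too close to call; neither kind of energy has structures of its own: structures and harmonic frequencies are those of B3LYP-D3(BJ)/def2-SVP; neither the level nor the medium changes: each number is a reaction energy at B3LYP-D3(BJ)/def2-SVP in the gas phase; a molecule's zero-point-corrected energy takes in, beside the electronic energy, the energy that its harmonic vibrations keep at absolute zero.

The trifluoroacetyl member's reaction energy in electronic energy amounts to -49.6 kcal/mol, the methoxycarbonyl member's to -46.2 kcal/mol; the difference comes to 3.4 kcal/mol, and the lower value belongs to the trifluoroacetyl member.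

For the reaction energy in the zero-point-corrected energy the calculation returns -45.0 kcal/mol for the trifluoroacetyl member and -42.0 kcal/mol for the methoxycarbonyl member: the trifluoroacetyl member is lower in reaction energy by 3.0 kcal/mol.

The methoxycarbonyl member's reaction energy less the trifluoroacetyl member's equals the energy of an exchange on paper, in which the methoxycarbonyl member's reaction runs forwards and the trifluoroacetyl member's backwards.

The step from electronic energy to the zero-point-corrected energy changes the reaction energy of the trifluoroacetyl member by +4.6 kcal/mol and that of the methoxycarbonyl member by +4.2 kcal/mol; the difference reads +3.4 kcal/mol in electronic energy and +3.0 kcal/mol in the zero-point-corrected energy and so changes by 0.4 kcal/mol.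

For 289 pairs from 214 reactions of the class, the median sizes are 4.7 kcal/mol for the shift of a reaction energy and 0.2 kcal/mol for the change of a difference; in eight pairs out of ten the change stays at 0.5 kcal/mol or less; a lower member is named in electronic energy in 224 pairs; in the zero-point-corrected energy that member stays lower in 217, gives way in none, and the call is too close in 7; this pair is part of that count.

Given a further pair from this class, the difference in electronic energy is kept as the estimate in the zero-point-corrected energy, with 0.5 kcal/mol either way covering eight cases out of ten; of the 224 ranked pairs the ranking survives in 217; single reaction energies are shifted at least twice as much, 4.7 kcal/mol against 0.2 kcal/mol in the median; agreement between the two settings is counted; the accuracy of the harmonic treatment is a separate matter.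

Held against that rule, this pair's difference changes by 0.4 kcal/mol, within the rule's 0.5 kcal/mol; and the trifluoroacetyl member keeps the lower reaction energy from electronic energy to the zero-point-corrected energy.

How often such an estimate holds was counted on some computed cases of the class; for further cases it may hold less often.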